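`CC(C)/[CH:7]=[S+:5]/[O-:1].C/[CH:4]=[CH:8]\c1ccoc1`

Read off the structures as drawn, an isopropyl group sits on C7, a methyl group on C4 and a furan ring on C8: `CC(C)/[CH:7]=[S+:5]/[O-:1].C/[CH:4]=[CH:8]\c1ccoc1>>CC(C)[C@H:7]1[S:5][O:1][C@@H:8](c2ccoc2)[C@H:4]1C`. The step drawn here, read from left to right, is a 1,3-dipolar cycloaddition of a sulfine (a thiocarbonyl oxide) to an alkene.

What is each molecule? The sulfine `CC(C)/[CH:7]=[S+:5]/[O-:1]` has a carbon-sulfur double bond, C7-S5, and an oxygen, O1, on the sulfur. S5 carries the formal positive charge and O1 the formal negative charge. C7 bears one hydrogen beside its isopropyl group, and that group and O1 are drawn on opposite sides of the double bond. The alkene `C/[CH:4]=[CH:8]\c1ccoc1` has its double bond between C4 and C8. Each of these two carbons bears one hydrogen, and the methyl group and the furan ring are drawn on the same side of the double bond. The furan ring is attached through a ring carbon that does not touch the ring oxygen.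

Which bonds change? Two bonds form. C7-C4 joins the carbon of the sulfine to the methyl-bearing carbon of the alkene, and O1-C8 joins the oxygen of the sulfine to the furan-bearing carbon. C7-S5 drops to a single bond, and C4-C8 drops to a single bond.

What shape has the transition state? It is endo, and at the saddle point the reacting atoms form a ring of five atoms.

What is new in the product? The molecule `CC(C)[C@H:7]1[S:5][O:1][C@@H:8](c2ccoc2)[C@H:4]1C` holds a saturated five-membered ring of one sulfur, one oxygen and three carbons, and it carries no formal charges. C7, C4 and C8 are stereocentres, each with one hydrogen and with its isopropyl group, methyl group or furan ring.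

Barriers from the separated molecules, in electronic energy, in the gas phase, on geometries optimised at B3LYP-D3(BJ)/def2-SVP. From B3LYP/def2-SVP to B3LYP-D3(BJ)/def2-SVP this step's barrier goes from 19.4 kcal/mol to 7.9 kcal/mol: by -11.5 kcal/mol. The class's own record, 423 steps computed alike: a median move of -10.3 kcal/mol, eight of ten from -12.4 kcal/mol to -8.1 kcal/mol: this step lies inside that span. What to allow for on a next step of this class computed alike: 2.2 kcal/mol around the barrier at B3LYP/def2-SVP with the class's median added, as in eight of ten or more of these steps. On this step itself 19.4 kcal/mol with the median added gives 9.1 kcal/mol, 1.2 kcal/mol from the 7.9 kcal/mol at B3LYP-D3(BJ)/def2-SVP: within that allowance. The def2-SVP basis is too small for the bonds of oxidised sulfur. With the geometries unchanged, a better level, ωB97M-V/def2-TZVP, gives this step a barrier of 19.3 kcal/mol.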